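The step as drawn, `C[C:5]([CH3:8])=[CH:9]/[C:1](C)=[N:3]/c1ccccc1>>C[C:5](=[CH2:8])/[CH:9]=[C:1](/C)[NH:3]c1ccccc1`, has two methyl groups on C5, one of them the group of C8 that carries H8, another methyl group on C1, a phenyl ring on N3 and a single hydrogen on C9. As drawn, from left to right, this step is a [1,5] sigmatropic shift of hydrogen from a methyl group, cis to the imine carbon and facing the lone pair of nitrogen, to the nitrogen of a 1-azadiene, giving a dienamine. In the reactant `C[C:5]([CH3:8])=[CH:9]/[C:1](C)=[N:3]/c1ccccc1`, the double bonds C5-C9 and C1-N3 are joined through the single bond C9-C1, and N3 carries no hydrogen. H8 is bound to C8, and N3 stands at the other end of the chain of atoms C8, C5, C9, C1, N3. The bond H8-C8 breaks and the bond H8-N3 forms. C8-C5 rises to a double bond, C9-C1 rises to a double bond, C5-C9 drops to a single bond and C1-N3 drops to a single bond. In the product `[CH2:8]=[C:5](C)/[CH:9]=[C:1](/C)[NH:3]c1ccccc1`, N3 bears the former H8 beside its phenyl ring, and C8 is a methylene end with two hydrogens. On geometries from B3LYP-D3(BJ)/def2-SVP throughout: electronic energies in the gas phase, with barriers from the reactant at its lowest located minimum. The barrier of this step: 24.7 kcal/mol at B3LYP-D3(BJ)/def2-SVP; 28.8 kcal/mol at ωB97M-V/def2-TZVP; the move, +4.1 kcal/mol. In its class the 193 steps computed alike have a median move of +4.1 kcal/mol; between +3.4 kcal/mol and +4.7 kcal/mol fall eight of ten moves: this step lies inside that span. Take what B3LYP-D3(BJ)/def2-SVP gives for the barrier of a next step computed alike, add the class's median, and the result estimates the ωB97M-V/def2-TZVP barrier within an allowance of 0.7 kcal/mol: no fewer than eight of ten counted steps lay within the allowance. This step itself: 24.7 kcal/mol at B3LYP-D3(BJ)/def2-SVP against 28.8 kcal/mol at ωB97M-V/def2-TZVP, 4.1 kcal/mol apart; with the median added 28.8 kcal/mol, 0.0 kcal/mol apart: within the allowance. This step is one of the 193 steps counted.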